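`O=[C:5]1[CH2:3][C@:2](c2ccc(Br)cc2)(C(F)(F)F)[O:8]1`

C3-C2, O8-C5, C3-C5 and C2-O8 are the four bonds at stake in `O=[C:5]1[CH2:3][C@:2](c2ccc(Br)cc2)(C(F)(F)F)[O:8]1>>O=[C:5]=[CH2:3].FC(F)(F)[C:2](c1ccc(Br)cc1)=[O:8]`. The step drawn here, read from left to right, is a [2+2] cycloreversion of a beta-lactone to a ketene and a carbonyl compound.

The starting material, `O=[C:5]1[CH2:3][C@:2](c2ccc(Br)cc2)(C(F)(F)F)[O:8]1`, is one molecule with a ring of four atoms: C5, C3, C2 and O8. C5 is the lactone carbonyl carbon, with a double bond to an unlabelled oxygen outside the ring and single bonds to C3 and O8. C3 is a methylene carbon with two hydrogens, lying between C5 and C2. C2 bears no hydrogen: its four bonds go to C3, O8, a trifluoromethyl group and a phenyl ring with bromine para to C2. These four partners all differ, and C2 is a stereocentre as drawn. O8 is the ring oxygen, bonded to C2 and C5.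

C3-C2 breaks and O8-C5 breaks. Both are ring bonds, and they share no atom. The other two ring bonds stay: C3-C5 rises to a double bond, and C2-O8 rises to a double bond. The trifluoromethyl group, the phenyl ring and its bromine stay on C2, and none of their bonds is among those that change.

The ring is gone, and one molecule has become two. In the ketene `[CH2:3]=[C:5]=O`, C5 now bears two double bonds, one to C3 and one to its oxygen. In the trifluoromethyl ketone `[O:8]=[C:2](c1ccc(Br)cc1)C(F)(F)F`, C2 now bears a double bond to O8 and has three partners, with the stereocentre gone.

Barriers from the reactant at its lowest located minimum, in electronic energy, in the gas phase, on geometries optimised at B3LYP-D3(BJ)/def2-SVP. From B3LYP/def2-SVP to B3LYP-D3(BJ)/def2-SVP this step's barrier goes from 53.4 kcal/mol to 52.6 kcal/mol: by -0.8 kcal/mol. Its class, 161 steps computed alike, has a median of -0.6 kcal/mol for that change, with eight of ten from -1.1 kcal/mol to 0.0 kcal/mol: this step lies inside that span. In eight of ten or more of these steps the class's median, added to the barrier at B3LYP/def2-SVP, gave the barrier at B3LYP-D3(BJ)/def2-SVP to within 0.6 kcal/mol: on a next step of the class computed alike allow for that much. This step's own sum, 52.8 kcal/mol, misses its barrier at B3LYP-D3(BJ)/def2-SVP by 0.2 kcal/mol: within the allowance.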